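Student: Could you take me through this step, bond by bond: `Fc1cccc(C[C:4]#[CH:7])c1.C1CO[BH:1]O1>>Fc1cccc(C/[CH:4]=[CH:7]/[B:1]2OCCO2)c1`?

Tutor: Start with the drawing. Partner A is `[CH:7]#[C:4]Cc1cccc(F)c1`, which bears C4 and C7, and partner B is `[BH:1]1OCCO1`, which bears B1 and H1. C7 is the terminal carbon of the triple bond and carries its own hydrogen. C4 is the inner carbon of that triple bond, and a methylene group links it to the benzene ring, which bears fluorine. Partner B is a five-membered ring of boron, two oxygen atoms and two carbon atoms. B1 is bonded to both ring oxygens and carries H1. In the product, boron stands on C7 and the former H1 stands on C4, with a double bond between those two carbons. So C7-B1 forms, C4-H1 forms and B1-H1 breaks: two bonds form and one breaks. The step drawn here, read from left to right, is a hydroboration of an alkyne by a free monomeric borane, boron and hydrogen adding to one side over four centres.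

Do these changes come in one stage or in several? Along the path the bonds change in one stage. And how long are the three bonds at the saddle point? The saddle point shows C7-B1 at 1.74 Å and C4-H1 at 1.71 Å and B1-H1 at 1.27 Å at the transition state. For scale, the path begins with B1-H1 at 1.20 Å at the reactant end of the path and ends with C7-B1 at 1.55 Å at the product end of the path and C4-H1 at 1.10 Å.

By bond order is meant the Wiberg bond order in the IAO basis, by charge the IAO charge, at B3LYP-D3(BJ)/def2-SVP. How far has each bond come? C7-B1 has made 55% of its change in bond order at the transition state, and C4-H1 has made 18% of its change in bond order. B1-H1 has made 30% of its change in bond order. At the transition state, C7-B1 is further along than C4-H1, and at the transition state, B1-H1 is less advanced than C7-B1. Where does this point lie between the two ends? The three forming and breaking bonds have made 34% of their change in bond order on average at the transition state, and the transition state is early.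

Which partner gives electrons on the way to this point? Partner A has given up 0.23 e of charge at the transition state, and partner B has taken up 0.23 e of charge at the transition state. C4, the carbon receiving H1, carries -0.02 e on C4 at the reactant end of the path and then 0.13 e on C4 at the transition state.

How high is the climb? Here the level is ωB97M-V/def2-TZVP//B3LYP-D3(BJ)/def2-SVP in the gas phase, energies are told in electronic energy and a barrier is measured from the complex of the two partners, save where something else is named. The calculation gives a barrier of 38.9 kcal/mol in electronic energy above the complex of the two partners at ωB97M-V/def2-TZVP//B3LYP-D3(BJ)/def2-SVP in the gas phase. And where does the step end? In the calculation, the step closes with a reaction energy that comes to -43.2 kcal/mol in electronic energy between the minima at the two ends of the path at ωB97M-V/def2-TZVP//B3LYP-D3(BJ)/def2-SVP in the gas phase.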